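`C[C@H](C1CCC1)[c:6]1[n:4][s:1][c:9](=O)[o:8]1`

I begin with the drawing. C6 carries a secondary alkyl group: one carbon that bears a methyl group and a cyclobutyl ring. C6 also sits in a five-membered ring with N4, S1, C9 and O8. C9 carries the carbonyl oxygen. Here is the step as drawn: `C[C@H](C1CCC1)[c:6]1[n:4][s:1][c:9](=O)[o:8]1>>C[C@H](C1CCC1)[C:6]#[N+:4][S-:1].O=[C:9]=[O:8]`. As drawn, from left to right, this step is a loss of carbon dioxide from a 1,3,4-oxathiazol-2-one to a nitrile sulfide. Two bonds break, C6-O8 and S1-C9. The right side draws C6-N4 as a triple bond, with a positive charge on N4 and a negative charge on S1. C9 leaves with O8 and the carbonyl oxygen.

A blind forecast was made from these structures. The forecaster thought that the ring would have some delocalization to give up. The forecaster judged that two sigma bonds would have to weaken at once. It expected little stabilization of the transition state from the alkyl group on C6 because that group would be a weak sigma donor with no pi system. It concluded that the barrier would sit at the upper end of its range. For the energy of the whole step, it reasoned that carbon dioxide would be very stable and that the nitrile sulfide would be a high-energy dipole. It reasoned that the loss of ring delocalization would add to the cost. It concluded that the step would be uphill in electronic energy.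

Now I want numbers, and I fix the convention: energies are given in electronic energy at ωB97M-V/def2-TZVP//B3LYP-D3(BJ)/def2-SVP in the gas phase, unless something else is named, and a barrier is counted from the reactant at its lowest located minimum. The climb comes out as a barrier of 39.6 kcal/mol in electronic energy above the reactant at its lowest located minimum at ωB97M-V/def2-TZVP//B3LYP-D3(BJ)/def2-SVP in the gas phase. The blind forecast of 35.0 kcal/mol for the barrier in electronic energy above the reactant at its lowest located minimum at ωB97M-V/def2-TZVP//B3LYP-D3(BJ)/def2-SVP in the gas phase lies 4.6 kcal/mol under the calculated value.

I go on to the next kind of energy. Going from electronic energy to electronic energy with zero-point energy at B3LYP-D3(BJ)/def2-SVP in the gas phase lowers the barrier, counted from the reactant at its lowest located minimum, by 1.9 kcal/mol. With that term I write a barrier of 37.7 kcal/mol in electronic energy with zero-point energy above the reactant at its lowest located minimum at ωB97M-V/def2-TZVP//B3LYP-D3(BJ)/def2-SVP in the gas phase. Enthalpy is my next stop, and there I have a barrier of 38.1 kcal/mol in enthalpy above the reactant at its lowest located minimum at ωB97M-V/def2-TZVP//B3LYP-D3(BJ)/def2-SVP in the gas phase. For free energy I take a barrier of 37.4 kcal/mol in free energy (harmonic, 1 atm) above the reactant at its lowest located minimum at ωB97M-V/def2-TZVP//B3LYP-D3(BJ)/def2-SVP in the gas phase. The treatment of the low modes gives me a barrier of 37.3 kcal/mol in free energy (low modes after Grimme, 1 atm) above the reactant at its lowest located minimum at ωB97M-V/def2-TZVP//B3LYP-D3(BJ)/def2-SVP in the gas phase.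

The standard state of a free energy for dissolved species is the reference concentration, a molar one, at which each species is counted. Under that state the harmonic treatment shows a barrier of 37.4 kcal/mol in free energy (harmonic, 1 M) above the reactant at its lowest located minimum at ωB97M-V/def2-TZVP//B3LYP-D3(BJ)/def2-SVP in the gas phase. The Grimme treatment shows a barrier of 37.3 kcal/mol in free energy (low modes after Grimme, 1 M) above the reactant at its lowest located minimum at ωB97M-V/def2-TZVP//B3LYP-D3(BJ)/def2-SVP in the gas phase.

Next I ask where the count starts. The minimum at the reactant end of the path is a starting point of its own. From it I read a barrier of 38.2 kcal/mol in electronic energy above the minimum at the reactant end of the path at ωB97M-V/def2-TZVP//B3LYP-D3(BJ)/def2-SVP in the gas phase.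

Where does the step lead? The path has a reaction energy in electronic energy between the minima at the two ends of the path at ωB97M-V/def2-TZVP//B3LYP-D3(BJ)/def2-SVP in the gas phase that comes to 16.0 kcal/mol. The geometry level has a reaction energy in electronic energy between the minima at the two ends of the path at B3LYP-D3(BJ)/def2-SVP in the gas phase that comes to 8.7 kcal/mol. The step has a reaction energy in electronic energy between the separate, relaxed molecules of the two sides at ωB97M-V/def2-TZVP//B3LYP-D3(BJ)/def2-SVP in the gas phase that comes to 22.1 kcal/mol. The blind forecast of 12.0 kcal/mol for the reaction energy in electronic energy between the separate, relaxed molecules of the two sides at ωB97M-V/def2-TZVP//B3LYP-D3(BJ)/def2-SVP in the gas phase lies 10.1 kcal/mol under the calculated value.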